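How far along its path does the saddle point of this step between two ketenes lie, and where does that place the step among others of its class?

The path begins at its reactant end, where every bond is still as drawn on the left of `O=[C:2]=[CH2:3].CC(C(C)C)=[C:9]=[O:1]>>C/C(C(C)C)=[C:9]1/[CH2:3][C:2](=O)[O:1]1`. As drawn, from left to right, this step is a [2+2] cycloaddition of two ketenes to a 4-alkylidene beta-lactone (the diketene type).

The molecule `O=[C:2]=[CH2:3]` is the parent ketene. Its methylene carbon C3 carries two hydrogens and is double-bonded to C2, and C2 is in turn double-bonded to an unlabelled oxygen. The molecule `CC(C(C)C)=[C:9]=[O:1]` is a substituted ketene. Its central carbon C9 is double-bonded to the oxygen O1 on one side, and on the other to a carbon that bears a methyl group and an isopropyl group.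

Each molecule thus has one central carbon with a carbon-carbon double bond and a carbon-oxygen double bond, and each gives one of the two to the reaction. The parent ketene gives its carbon-carbon double bond, C3-C2. The substituted ketene gives its carbon-oxygen double bond, C9-O1.

Two bonds form. The new bond C3-C9 joins the methylene carbon of the parent ketene to the central carbon of the substituted ketene. The new bond C2-O1 joins the central carbon of the parent ketene to the oxygen of the substituted ketene. C3-C2 drops to a single bond, and C9-O1 drops to a single bond. No bond breaks as drawn.

The product is `C/C(C(C)C)=[C:9]1/[CH2:3][C:2](=O)[O:1]1`. Its four-membered ring runs from C9 to C3, on to C2, on to O1 and back to C9. In that ring C3 keeps its two hydrogens and stands as a methylene group between C9 and C2. C2 keeps the unlabelled oxygen as a carbonyl group, and O1 is the ring oxygen of the lactone, bonded to both C2 and C9.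

As for what the reacting atoms bear, C3 carries hydrogens alone, while C2 and C9 carry none. The two alkyl groups of the step, the methyl and the isopropyl group, sit on the carbon next to C9, which stays double-bonded to C9 in the product and lies outside the ring.

At B3LYP-D3(BJ)/def2-SVP in the gas phase: electronic energies, counted from the complex of the two partners; a bond's progress is the share made of its change in Wiberg bond order between the path's two ends. This step's barrier is 25.9 kcal/mol and its reaction energy -26.2 kcal/mol. The saddle point in numbers: C3-C9 1.64 Å (bond order 0.73) and C2-O1 2.46 Å (bond order 0.15). There the two forming bonds have come 43% of their way on the mean; in its class, 251 steps computed alike, the median is 33% and eight of ten lie between 26% and 44%: this step lies at the upper edge of that span, within a point of its end. Of these steps the half with a reaction energy of -30.8 kcal/mol or under has its saddle points at a median of 28%, the other half at 39%: in this class the bonds have come less far at the saddle points of the more downhill steps; this step is of the less downhill half. Three classes computed alike, in the order of their median reaction energies, each with that median and with the median of how far the bonds have come at its saddle points: a 1,3-dipolar cycloaddition of an azomethine ylide to an alkene, 258 steps: -43.0 kcal/mol, 27%; this step's class, 251 steps: -30.8 kcal/mol, 33%; a [2+2] cycloreversion of a beta-lactone to a ketene and a carbonyl compound, 143 steps: +25.4 kcal/mol, 62%. In 97 of every 100 steps of this step's class the bond that stands in C3-C9's place is further along at the saddle point than the one in C2-O1's, in 0 the other way round; in 3 the two are level or no call can be made; in this step C3-C9 is the further along. In this step's class the bonds have come within 11 points of the class's median in eight of ten or more of the steps: so much to allow for on a next step of the class; less far the more downhill that next step is.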